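I start from the drawing: `[CH2:9]=[S+:6][O-:1].C[C:5](C)=[CH:3]c1ccncc1>>C[C:5]1(C)[CH2:9][S:6][O:1][C@@H:3]1c1ccncc1`. What sits on the reacting atoms? C3 carries a pyridine ring and one hydrogen. C5 carries two methyl groups. C9 is a methylene end bonded to S6, and S6 bears O1. S6 has the positive formal charge and O1 the negative one.

Now the bonds. C9-C5 forms. O1-C3 forms. C9-S6 drops to a single bond. C5-C3 drops to a single bond. So the methylene end joins the carbon with the two methyl groups, and the oxygen end joins the carbon with the pyridine ring. The product holds a five-membered ring of C5, C9, S6, O1 and C3.

As drawn, from left to right, this step is a 1,3-dipolar cycloaddition of a sulfine (a thiocarbonyl oxide) to an alkene.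

I fix the geometry next. The saddle point and the minima on both sides were optimised at B3LYP-D3(BJ)/def2-SVP. At that saddle point the reacting atoms form a ring of five atoms, exo in shape. Every other level here is a single point on those geometries. How high is the barrier at each level? What reaction energy does each level give? How far does each single point lie from the geometry's own level?

Barriers are counted from the separated molecules; unless something else is named they are given in electronic energy, in the gas phase, at B3LYP-D3(BJ)/def2-SVP. I begin at home, where the saddle point has a barrier in electronic energy above the separated molecules at B3LYP-D3(BJ)/def2-SVP in the gas phase that comes to 11.2 kcal/mol. Two single points remain. The first brings a barrier in electronic energy above the separated molecules at B3LYP/6-31G(d)//B3LYP-D3(BJ)/def2-SVP in the gas phase that comes to 21.7 kcal/mol. The second brings a barrier in electronic energy above the separated molecules at M06-2X/def2-TZVP//B3LYP-D3(BJ)/def2-SVP in the gas phase that comes to 22.9 kcal/mol.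

Now the far end of the step. I want the energy between the two sides, and I keep the same order of levels. I start with a reaction energy in electronic energy between the separate, relaxed molecules of the two sides at B3LYP-D3(BJ)/def2-SVP in the gas phase that comes to -43.5 kcal/mol. Then comes a reaction energy in electronic energy between the separate, relaxed molecules of the two sides at B3LYP/6-31G(d)//B3LYP-D3(BJ)/def2-SVP in the gas phase that comes to -33.0 kcal/mol. Last comes a reaction energy in electronic energy between the separate, relaxed molecules of the two sides at M06-2X/def2-TZVP//B3LYP-D3(BJ)/def2-SVP in the gas phase that comes to -36.2 kcal/mol.

I return to the barrier and take the shifts, one level at a time. In electronic energy in the gas phase, the change from B3LYP-D3(BJ)/def2-SVP to B3LYP/6-31G(d)//B3LYP-D3(BJ)/def2-SVP raises the barrier, counted from the separated molecules, by 10.6 kcal/mol. I move on to the second single point. In electronic energy in the gas phase, the change from B3LYP-D3(BJ)/def2-SVP to M06-2X/def2-TZVP//B3LYP-D3(BJ)/def2-SVP raises the barrier, counted from the separated molecules, by 11.7 kcal/mol.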